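`O=[c:2]1[o:1][c:9](-c2ccc(C3CCCC3)o2)[n:8][s:3]1`

Take the reactant as it is drawn, and you will see a five-membered ring with three different heteroatoms in it. Find C2: it carries a carbonyl oxygen and has O1 on one side and S3 on the other. Now find C9: it stands between O1 and N8, and it bears a furan ring, joined through a furan carbon next to the furan oxygen. The other carbon next to that oxygen carries a cyclopentyl group. N8 links C9 to S3, and that closes the ring. Here is the step as drawn: `O=[c:2]1[o:1][c:9](-c2ccc(C3CCCC3)o2)[n:8][s:3]1>>O=[C:2]=[O:1].c1cc([C:9]#[N+:8][S-:3])oc1C1CCCC1`. As drawn, from left to right, this step is a loss of carbon dioxide from a 1,3,4-oxathiazol-2-one to a nitrile sulfide.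

Two bonds break, C9-O1 and S3-C2. You can read the outcome off the drawing. C2 ends up in carbon dioxide with O1 and its carbonyl oxygen, and C2-O1 gains double-bond character. In the other fragment, C9 still bears the furan ring, C9 and N8 are joined by a triple bond, N8 has a formal positive charge and S3 has a formal negative one.

Before we walk along the path, you need two conventions. By bond order is meant the Wiberg bond order in the IAO basis. Barriers are counted from the minimum at the reactant end of the path; unless something else is named they are given in electronic energy, in the gas phase, at B3LYP-D3(BJ)/def2-SVP.

Now keep your eye on C9-O1 and S3-C2 as we set out from the reactant end. 24% into the stretch of the path in which the bonds change, the electronic energy at B3LYP-D3(BJ)/def2-SVP in the gas phase stands at 26.2 kcal/mol above the minimum at the reactant end of the path; C9-O1 is 1.75 Å long (bond order 0.63), S3-C2 is 1.98 Å long (0.80). The path has a single stage.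

How high is the barrier? The calculation gives a barrier of 33.8 kcal/mol in electronic energy above the minimum at the reactant end of the path at B3LYP-D3(BJ)/def2-SVP in the gas phase. Beside it stands a barrier of 40.5 kcal/mol in electronic energy above the minimum at the reactant end of the path at ωB97M-V/def2-TZVP//B3LYP-D3(BJ)/def2-SVP in the gas phase.

Where does the transition state lie? The transition state lies at 46% of the stretch of the path in which the bonds change. Judged by how far the bond changes have come at the transition state, 60% on average (under 40% early, over 60% late), the transition state is central; the per cent of the stretch says where it lies on the way, which is another measure.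

And do you see C9-O1 and S3-C2 change together, or one after the other? Along the path C9-O1 changes before S3-C2. C9-O1 reaches half of its change at 31% of the stretch of the path in which the bonds change, and S3-C2 reaches half of its change at 50% of that stretch.

Now look once more at the lengths of C9-O1 and S3-C2. 98% into the stretch of the path in which the bonds change, the electronic energy at B3LYP-D3(BJ)/def2-SVP in the gas phase stands at 18.2 kcal/mol above the minimum at the reactant end of the path; C9-O1 is 2.52 Å long (bond order 0.02), S3-C2 is 2.67 Å long (0.11). At 98% of that stretch the path is not yet at its end: the energy there lies 10.2 kcal/mol above the minimum at the product end of the path. In the calculation the step has a reaction energy of 8.0 kcal/mol in electronic energy between the minima at the two ends of the path at B3LYP-D3(BJ)/def2-SVP in the gas phase. With the geometries unchanged, a better level, ωB97M-V/def2-TZVP, gives this step a reaction energy of +17.6 kcal/mol.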